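Bonds to make and break, by label, in `C[CH2:5][C:8](=[C:7]=N)[NH2:4]>>[H]/N=[C:7](/[C-:8]=[NH2+:4])[CH2:5]C`: C5-C7 and C5-C8, with C8-N4 and C8-C7 changing their order. This step is classed by the bonds that change in it: a carbon-carbon bond forms, a carbon-carbon bond breaks, a carbon-nitrogen single bond becomes a double bond and a carbon-carbon double bond becomes a single bond; the other members are steps that start from one molecule, taken from a public data set and computed anew, that share this pattern. Of a structure only the changing bonds, and which of them have an atom in common, decide on membership; 10 non-hydrogen atoms is the largest member's size.

Reactant first, a single molecule with no formal charges. C8 carries three things: the amino nitrogen N4 with its two hydrogens, the methylene carbon C5 of an ethyl group, and a double bond to C7. C7 has two neighbours, C8 and an unlabelled nitrogen, with a double bond to each, which makes a cumulated chain of three atoms. That end nitrogen bears one hydrogen. C5 is the atom that changes partner: C5-C8 breaks and C5-C7 forms in the same step, and C7 and C8 are directly bonded neighbours. At the saddle point C5, C7 and C8 form a three-membered ring, with N4 outside it. C8-N4 rises to a double bond and C8-C7 drops to a single bond. New in the product: C7 now bears the ethyl group and is an imine carbon, and C8 has lost its carbon substituent, has two neighbours and no hydrogen, and is drawn with a formal negative charge. N4 is drawn with a formal positive charge.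

In this class one molecule passes through the saddle point; level, geometries and harmonic frequencies: B3LYP-D3(BJ)/def2-SVP; an ideal gas, 298.15 K, 1 atm; barriers count from the minimum at the reactant end of the path. Zero-point energy, thermal enthalpy and entropy all change on the way up; the first two changes, and minus the temperature times the third, make the electronic barrier a free energy of activation. This step has an electronic barrier of 51.9 kcal/mol; in free energy it stands at 49.9 kcal/mol: a correction of -2.0 kcal/mol. 110 steps counted for the class: a median correction of -1.6 kcal/mol, four in five between -2.5 kcal/mol and -0.8 kcal/mol; this step's correction lies inside that range. For a further step of the class: its electronic barrier less 1.6 kcal/mol, margin 0.9 kcal/mol: enough in at least four of five counted steps. Applied here the rule yields 50.3 kcal/mol, the calculation 49.9 kcal/mol; that leaves 0.4 kcal/mol, which is inside the margin.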